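`CC(C)(C)/[CH:1]=[CH:8]/[CH:6]=[CH2:2].N#C[C:4]#[CH:3]>>CC(C)(C)[C@@H:1]1[CH:8]=[CH:6][CH2:2][C:4](C#N)=[CH:3]1`

`C[Si](C)(C)/[CH:1]=[CH:8]/[CH:6]=[CH2:2].N#C[C:4]#[CH:3]>>C[Si](C)(C)[C@H:1]1[CH:8]=[CH:6][CH2:2][C:4](C#N)=[CH:3]1`

Taken from left to right as drawn, each of the two reactions is a Diels-Alder reaction with an alkyne as the dienophile.

The tert-butyl member and the trimethylsilyl member share one partner: on each left-hand side stands the same alkyne, with a hydrogen on C3 and the cyano group on C4. Beside it stands an open chain of four carbons in the order C1, C8, C6, C2, drawn with double bonds C1-C8 and C6-C2 and ending in a methylene group at C2. Each right-hand side holds one molecule, with a ring of six carbons: C1, C8, C6, C2, C4 and C3. Two bonds are new on that side: C2-C4 forms and C1-C3 forms, and these close the ring. C2-C6 drops to a single bond, and so does C8-C1. C6-C8 rises to a double bond, and the triple bond C4-C3 is drawn there as a double bond. The one group that is changed is the substituent on C1: a tert-butyl group in the tert-butyl member, a trimethylsilyl group in the trimethylsilyl member. On both sides it stands directly on C1, an atom whose bonds change: a doubly bonded end of the chain on the left, a ring carbon joined to C3 on the right.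

Only the medium changes; the reaction energies stay electronic and at B3LYP-D3(BJ)/def2-SVP; for both members the reaction energy is taken between the separate, relaxed molecules of the two sides, right-hand side less left-hand side; two reaction energies within 1.0 kcal/mol of each other are too close to call; otherwise the more negative one is named as the lower; the structures of reactants and products were optimised once, in the gas phase, and both media use them.

The tert-butyl member's reaction energy in the gas phase amounts to -66.0 kcal/mol, the trimethylsilyl member's to -69.7 kcal/mol; the two differ by 3.7 kcal/mol, with the trimethylsilyl member the lower.

The tert-butyl member has a reaction energy of -65.6 kcal/mol in a conductor-like polarizable continuum model of acetonitrile, the trimethylsilyl member one of -70.0 kcal/mol, so that the trimethylsilyl member lies 4.4 kcal/mol lower.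

On paper, the trimethylsilyl member's reaction forwards and the tert-butyl member's backwards add up to an exchange, whose energy is the trimethylsilyl member's reaction energy less the tert-butyl member's.

The tert-butyl member's reaction energy shifts by +0.4 kcal/mol between the gas phase and the conductor-like model of acetonitrile; the trimethylsilyl member's shifts by -0.3 kcal/mol; the difference was -3.7 kcal/mol and becomes -4.4 kcal/mol: a change of 0.7 kcal/mol.

Within the class (112 counted pairs from 157 reactions), the median sizes are 1.0 kcal/mol for the shift of a reaction energy and 0.4 kcal/mol for the change of a difference; in eight pairs out of ten the change stays at 0.9 kcal/mol or less; a lower member can be named in the gas phase in 92 pairs: in the conductor-like model of acetonitrile the same member is lower in 84, the other in none, and the call is too close in 8; the pairs counted for the class include this pair.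

For one more pair from the class, estimate the difference in the conductor-like model of acetonitrile by the one in the gas phase; eight times out of ten the two lie within 0.9 kcal/mol; in 84 of the 92 ranked pairs the lower member stays the same; single reaction energies are shifted at least twice as much, 1.0 kcal/mol against 0.4 kcal/mol in the median; the 0.9 kcal/mol reflects how the differences scatter, not how accurate the continuum model is.

This pair's own difference changes by 0.7 kcal/mol between the two settings, within the rule's 0.9 kcal/mol; the trimethylsilyl member stays the lower member, in the gas phase and in the conductor-like model of acetonitrile.

How often such an estimate holds was counted on some computed cases of the class; for further cases it may hold less often.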